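On seeing the two structures, the forecaster thought of a group transfer across a carbon-carbon double bond. The reaction is `[CH2:8]=[CH2:4].C[O:2][N:3](C=O)[NH2:1]>>[H]/[N:1]=[N:3]/C=O.C[O:2][CH2:4][CH3:8]`, and partner A is `C[O:2][N:3]([NH2:1])C=O`, which bears N1, O2, N3 and H1, and partner B is `[CH2:8]=[CH2:4]`, which bears C4 and C8. Read off the drawing, the methoxy oxygen O2 leaves N3 and ends on C4, while H1 leaves N1 and ends on C8. C4-O2 and C8-H1 are the new bonds; O2-N3 and H1-N1 are lost. The six reacting atoms can be joined into one ring, and what remains of the nitrogen compound is drawn as `[H]/N=N/C=O`, beside the ether `CCOC`.

The forecaster reasoned that two neutral, closed-shell molecules passing six electrons around such a ring would go through one saddle point. It expected the formyl group on N3 to ease the stretching of the nitrogen-oxygen bond. It also expected no help from the plain alkene, and it judged that the parting of two bonds in the nitrogen compound would be costly. The forecaster assumed that ene-type reactions of simple alkenes would be a fair guide to the barrier. For the geometry, the forecaster pictured the transfer of oxygen as the more demanding part, so that the new carbon-oxygen bond would still be long. The hydrogen was expected to stand about midway between nitrogen and carbon. The forecaster judged that the bonds made and the bonds lost would be about equally developed, and it expected a transition state near the middle of the path.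

The geometry comes before the energies. In the optimised saddle point the reacting atoms form a ring of six, and the hydrogen in flight shows a C8-H1 distance of 1.46 Å at the transition state, against a C8-H1 distance of 1.10 Å at the product end of the path. On this length, the blind forecast of 1.45 Å for C8-H1 at the transition state came out 0.01 Å too short, which counts as a hit. On its other side the same hydrogen has an H1-N1 distance of 1.25 Å, compared with an H1-N1 distance of 1.02 Å at the reactant end of the path. The vibration that carries the system over the saddle point has a single imaginary frequency of 1551i cm-1; within it, C8-H1 makes up 53% of the stretching of the four forming and breaking bonds in the imaginary mode, and H1-N1 makes up 45% of the stretching of the four forming and breaking bonds in the imaginary mode.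

The oxygen is the second atom that changes hands. The calculation places it with a C4-O2 distance of 1.89 Å at the transition state, where the finished ether has a C4-O2 distance of 1.41 Å at the product end of the path. The blind forecast of 2.05 Å for C4-O2 at the transition state came out 0.16 Å too long. The bond that the oxygen gives up shows an O2-N3 distance of 1.89 Å, having started from an O2-N3 distance of 1.41 Å at the reactant end of the path.

Lengths of unlike bonds are awkward to set side by side, and bond orders offer a common scale; by bond order is meant the Wiberg bond order in the IAO basis, by charge the IAO charge, at B3LYP-D3(BJ)/def2-SVP. On that scale C8-H1 has made 39% of its change in bond order at the transition state, and H1-N1 has made 44% of its change in bond order. For the two bonds to oxygen, C4-O2 has made 47% of its change in bond order, and O2-N3 has made 56% of its change in bond order. The nitrogen-nitrogen and carbon-carbon bonds of the ring appear as N3-N1 with a bond order of 1.51 and C4-C8 with a bond order of 1.37. Over the whole set, on average the four forming and breaking bonds stand at 46% of their change in bond order, and the ring has a synchronicity of 0.93 at the transition state. As to where the saddle point lies, the blind forecast that the transition state would be central holds: the saddle point is central.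

There remains the height of the climb. A convention is needed here: what follows is electronic energy at ωB97M-V/def2-TZVP on geometries from B3LYP-D3(BJ)/def2-SVP in the gas phase wherever nothing else is named, with each barrier counted from the complex of the two partners. Between its two ends the step has a reaction energy of -22.0 kcal/mol in electronic energy between the minima at the two ends of the path at ωB97M-V/def2-TZVP//B3LYP-D3(BJ)/def2-SVP in the gas phase. On the functional used for the geometry itself, the computed result is a barrier of 55.7 kcal/mol in electronic energy above the complex of the two partners at B3LYP-D3(BJ)/def2-SVP in the gas phase. A second functional on the same geometries yields a barrier of 68.8 kcal/mol in electronic energy above the complex of the two partners at M06-2X/def2-TZVP//B3LYP-D3(BJ)/def2-SVP in the gas phase. The reference value of this discussion is a barrier of 66.6 kcal/mol in electronic energy above the complex of the two partners at ωB97M-V/def2-TZVP//B3LYP-D3(BJ)/def2-SVP in the gas phase. Against that value, the blind forecast of 33.0 kcal/mol for the barrier in electronic energy above the complex of the two partners at ωB97M-V/def2-TZVP//B3LYP-D3(BJ)/def2-SVP in the gas phase came out 33.6 kcal/mol too low.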